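`C[CH:1]([CH:8]=[O:2])/[CH:7]=N\N`

Start with C1, a carbon that carries four different things: a methyl group, one hydrogen, the aldehyde carbon C8, and C7, the carbon end of a hydrazone. C8 bears its own hydrogen and a double bond to the oxygen O2. C7 bears one hydrogen and a double bond to a nitrogen, and that nitrogen carries an amino group. As drawn, C1 and the amino group stand on the same side of that carbon-nitrogen double bond. The reaction as drawn is `C[CH:1]([CH:8]=[O:2])/[CH:7]=N\N>>C/[CH:1]=[CH:8]\[O:2]/[CH:7]=N\N`. What is called its class here: steps of two public data sets, computed anew, whose bonds form, break and change in order between the same elements and in the same pattern as this one's.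

The reactant is one open-chain molecule with no ring, and the product is an isomer of it: nothing comes in and nothing leaves. The hydrazone carbon changes its partner. C7-C1 breaks and C7-O2 forms, taking the hydrazone unit from carbon to the aldehyde oxygen. In the same step, C8-O2 drops to a single bond and C8-C1 rises to a double bond. No hydrogen changes place: C1, C7 and C8 each keep the one they had. The methyl group stays on C1, and the carbon-nitrogen double bond and the amino group are untouched. C7, O2, C8 and C1 are the reacting atoms, and at the saddle point they form a ring of four atoms. New in the product is the oxygen bridge, with O2 linking C7 to C8, and the carbon-carbon double bond between C8 and C1. As drawn, the methyl group on C1 and O2 on C8 stand on the same side of that double bond.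

Gas phase, electronic energies, barriers from the minimum at the reactant end of the path; the geometries come from B3LYP-D3(BJ)/def2-SVP. This step's barrier is 80.7 kcal/mol at M06-2X/def2-TZVP and 80.3 kcal/mol at ωB97M-V/def2-TZVP: it moves by -0.4 kcal/mol. In its class, 241 steps computed alike, the same change comes to -0.4 kcal/mol in the median and to between -1.3 kcal/mol and +0.7 kcal/mol in eight of ten: this step lies inside that span. A small median move, -0.4 kcal/mol: what counts on a next step of this class computed alike is the allowance, 1.1 kcal/mol around the barrier at M06-2X/def2-TZVP with the median added: it held in eight of ten or more of these steps. For this step the sum is 80.3 kcal/mol and the barrier at ωB97M-V/def2-TZVP 80.3 kcal/mol: 0.0 kcal/mol apart, within the allowance; with nothing added the two barriers lie 0.4 kcal/mol apart; this step is itself among the 241 steps counted.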